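What could the forecaster see? The structures, the bonds that change, the level and the medium. What could it not see? Any number of the calculation. I begin from the same place, with the step as drawn: `O=C[C:7]([CH:3]=[CH2:9])=[N+:4]=[N-:2]>>O=C[C:7]1=[CH:3][CH2:9][N:2]=[N:4]1`. As drawn, from left to right, this step is a 1,5-electrocyclisation of a vinyldiazo compound to a 3H-pyrazole.

I read the structures now. C7 carries the formyl group, the vinyl group and the diazo group. C3 and C9 are the vinyl carbons, and C9 is the methylene end. N4 is bonded to C7, and N2 is the terminal nitrogen. C9-N2 forms. That is the one new bond. C3-C7 rises to a double bond. C9-C3 drops to a single bond, and so does C7-N4. The product has a five-membered ring. Its ring atoms are C7, C3, C9, N2 and N4. The formyl group stays on C7.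

Now the forecast, step by step. The forecaster reasoned that the chain would close through a single transition state. It reasoned that the formyl group on C7 would pull electron density out of the diazo carbon. It argued that this would stabilise the reactant and raise the barrier somewhat. The forecaster judged that the remaining cost would come from bending the chain and beginning the new bond. The forecaster expected the forming C9-N2 bond to be long enough to keep the look of a bent reactant. It expected that bond to be short enough for a developed new interaction. It thought the pi system would reorganise along with the new bond. It concluded that the transition state should be central.

Those are the commitments. I take them one at a time. Height comes first. Energies are given in electronic energy at B3LYP-D3(BJ)/def2-TZVP//B3LYP-D3(BJ)/def2-SVP in the gas phase, unless something else is named, and a barrier is counted from the minimum at the reactant end of the path. The calculation gives a barrier in electronic energy above the minimum at the reactant end of the path at B3LYP-D3(BJ)/def2-TZVP//B3LYP-D3(BJ)/def2-SVP in the gas phase that comes to 28.9 kcal/mol. The blind forecast of 20.0 kcal/mol for the barrier in electronic energy above the minimum at the reactant end of the path at B3LYP-D3(BJ)/def2-TZVP//B3LYP-D3(BJ)/def2-SVP in the gas phase came out 8.9 kcal/mol too low. I move on to the energy of the whole step. Next comes a 1.8 kcal/mol reaction energy in electronic energy between the minima at the two ends of the path at B3LYP-D3(BJ)/def2-TZVP//B3LYP-D3(BJ)/def2-SVP in the gas phase.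

Now the new bond. The optimised structure has C9-N2 at 2.13 Å at the transition state. The forecast of 2.15 Å for C9-N2 came out 0.02 Å too long, which counts as a hit. Then comes C9-N2 at 1.47 Å at the product end of the path.

That leaves the look of the transition state. I want the charges and the bond orders in hand. The charges are IAO charges and the bond orders are of Wiberg's kind, in the IAO basis, at B3LYP-D3(BJ)/def2-SVP. I begin with the two atoms of the new bond. For the carbon end I set two points side by side: -0.31 e on C9 at the reactant end of the path and -0.32 e on C9 at the transition state. For the nitrogen end I note -0.06 e on N2 at the reactant end of the path and -0.06 e on N2 at the transition state. Then the bonds themselves. I find C9-N2 with a bond order of 0.48, C3-C7 with a bond order of 1.39 and C9-C3 with a bond order of 1.44. Beside these stands N4-N2 with a bond order of 2.12. C9-N2 stands at 44% of its change in bond order. Along the path the bonds change in one stage. As to the position of the transition state on the path, the blind forecast that the transition state would be central holds: this is a central transition state. This step's reaction energy is better taken from ωB97M-V/def2-TZVP, which on the same geometries gives -6.3 kcal/mol. In electronic energy the step is therefore downhill, not uphill.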